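Start with the bonds to be made and broken in `C/[N:2]=[CH:9]/[O:8][C:7](=O)C(F)(F)F>>C[N:2]([CH:9]=[O:8])[C:7](=O)C(F)(F)F`: N2-C7 has to form and O8-C7 has to break. As drawn, from left to right, this step is a Mumm rearrangement. What does that mean for C7? It passes from O8 to N2. What is the molecule on the left? It is a small open chain. N2 carries a methyl group and is doubly bonded to C9. C9 carries one hydrogen and a single bond to O8. O8 is bonded to C7, the carbonyl carbon of a trifluoroacetyl group, and C7 bears a carbonyl oxygen and a trifluoromethyl group. What is the molecule on the right? It is an imide, with a formyl group and a trifluoroacetyl group on one nitrogen. N2 now has three single bonds, to the methyl carbon, to C9 and to C7. C9 is the formyl carbon, bearing its hydrogen and doubly bonded to O8. And what happens between C9 and its two neighbours? C9-O8 rises to a double bond, and C9-N2 drops to a single bond. Electronic energies in the gas phase are used throughout; a reaction energy is the difference between the reactant and the product, each at its lowest located minimum; both levels are run on one set of geometries, from B3LYP-D3(BJ)/def2-SVP. At B3LYP-D3(BJ)/def2-SVP this step's reaction energy is -23.5 kcal/mol; at ωB97M-V/def2-TZVP it is -19.6 kcal/mol; the shift is +3.9 kcal/mol. Among the 147 steps counted for this class, the shift has its median at +2.3 kcal/mol; +1.5 kcal/mol to +3.1 kcal/mol holds eight of ten; this step is among those counted and lies over that span. For a further step in this class, add 2.3 kcal/mol to its reaction energy at B3LYP-D3(BJ)/def2-SVP to estimate the one at ωB97M-V/def2-TZVP, usually to within 0.8 kcal/mol (how far that span reaches from its median); the margin tells how well the one level can stand in for the other in this class, not how accurate either is. For this step the rule yields -23.5 kcal/mol plus 2.3 kcal/mol, that is -21.2 kcal/mol; the value computed at ωB97M-V/def2-TZVP is -19.6 kcal/mol; the two values lie 1.6 kcal/mol apart, outside the margin.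

How often such an estimate holds was counted on some computed cases of the class; for further cases it may hold less often.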